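What sits at the reacting atoms? In `C[S@@:9](=O)CC#N`, sulfur S9 carries a methyl group, one oxygen and a methylene group bearing the cyano group. In `C[C:4](=[O:5])[O:2][OH:1]`, the peroxide oxygen O1 carries H1 and is joined to O2, and O2 stands on the carbonyl carbon C4, which bears a methyl group. The step as drawn is `C[S@@:9](=O)CC#N.C[C:4](=[O:5])[O:2][OH:1]>>C[S@@:9](=O)(CC#N)=[O:1].C[C:4]([OH:5])=[O:2]`. The step drawn here, read from left to right, is an oxidation of a sulfoxide to a sulfone by a peracid.

Which bonds have to change? S9-O1 forms, H1-O5 forms, O1-H1 breaks and O1-O2 breaks. O2-C4 rises to a double bond and C4-O5 drops to a single bond.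

What barrier should such a transfer have? The forecaster reasoned that the oxygen already on S9 makes the sulfur lone pair a poorer nucleophile than in a sulfide. It reasoned that the cyano group pulls further in the same direction. Both effects should raise the barrier above that of a plain dialkyl sulfide. The forecaster reasoned that the shift of H1 to O5 assists the departure of the acid and keeps the barrier in check. On the overall energy, the forecaster argued that a very strong sulfur-oxygen bond replaces a weak oxygen-oxygen bond. The step should therefore release a great deal of energy.

In what terms is a barrier to be quoted? The level is ωB97M-V/def2-TZVP//B3LYP-D3(BJ)/def2-SVP in the gas phase and the energies are given in electronic energy, unless something else is named; a barrier is counted from the separated molecules. The climb to the saddle point comes out as a barrier of 20.6 kcal/mol in electronic energy above the separated molecules at ωB97M-V/def2-TZVP//B3LYP-D3(BJ)/def2-SVP in the gas phase. The blind forecast of 19.0 kcal/mol for the barrier in electronic energy above the separated molecules at ωB97M-V/def2-TZVP//B3LYP-D3(BJ)/def2-SVP in the gas phase came out 1.6 kcal/mol too low, which counts as a hit.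

Is that the only figure to ask about? The zero-point correction yields a barrier of 20.3 kcal/mol in electronic energy with zero-point energy above the separated molecules at ωB97M-V/def2-TZVP//B3LYP-D3(BJ)/def2-SVP in the gas phase. The enthalpy of activation is the enthalpy of the saddle point minus the enthalpy of the starting molecules. For this step the calculation has a barrier of 20.3 kcal/mol in enthalpy above the separated molecules at ωB97M-V/def2-TZVP//B3LYP-D3(BJ)/def2-SVP in the gas phase. What of free energy? The harmonic treatment brings a barrier of 31.2 kcal/mol in free energy (harmonic, 1 atm) above the separated molecules at ωB97M-V/def2-TZVP//B3LYP-D3(BJ)/def2-SVP in the gas phase. Can the low modes be left as they are? Grimme's treatment of them brings a barrier of 32.7 kcal/mol in free energy (low modes after Grimme, 1 atm) above the separated molecules at ωB97M-V/def2-TZVP//B3LYP-D3(BJ)/def2-SVP in the gas phase. And the standard state? The harmonic treatment there gives a barrier of 29.3 kcal/mol in free energy (harmonic, 1 M) above the separated molecules at ωB97M-V/def2-TZVP//B3LYP-D3(BJ)/def2-SVP in the gas phase. Grimme's treatment there gives a barrier of 30.8 kcal/mol in free energy (low modes after Grimme, 1 M) above the separated molecules at ωB97M-V/def2-TZVP//B3LYP-D3(BJ)/def2-SVP in the gas phase.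

How much hangs on the functional and basis set? Keeping the structures of the saddle point and of the minima on both sides as B3LYP-D3(BJ)/def2-SVP gave them, the barrier in electronic energy above the separated molecules in the gas phase is 9.4 kcal/mol at B3LYP-D3(BJ)/def2-SVP, 23.2 kcal/mol at M06-2X/6-311+G(d,p), 23.4 kcal/mol at M06-2X/6-31G(d), 19.9 kcal/mol at ωB97X-D/def2-SVP and 20.6 kcal/mol at ωB97M-V/def2-TZVP.

Does a surrounding continuum matter? Here, going from the gas phase to the SMD (solvation model based on density) continuum model of acetonitrile at B3LYP-D3(BJ)/def2-SVP, in electronic energy, raises the barrier, counted from the separated molecules, by 1.1 kcal/mol.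

Where does the step lead? The calculation finds a reaction energy of -77.8 kcal/mol in electronic energy between the minima at the two ends of the path at ωB97M-V/def2-TZVP//B3LYP-D3(BJ)/def2-SVP in the gas phase. The step closes with a reaction energy of -68.7 kcal/mol in electronic energy between the separate, relaxed molecules of the two sides at ωB97M-V/def2-TZVP//B3LYP-D3(BJ)/def2-SVP in the gas phase. The blind forecast of -67.0 kcal/mol for the reaction energy in electronic energy between the separate, relaxed molecules of the two sides at ωB97M-V/def2-TZVP//B3LYP-D3(BJ)/def2-SVP in the gas phase came out 1.7 kcal/mol too high, which counts as a hit.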